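In `C[N-:3][N+:7]#[C:5]c1ccc(F)cc1` the reacting atoms run from N3 through N7 to C5. N3 bears a methyl group and a formal negative charge, N7 in the middle bears a formal positive charge, and C5 bears the fluorophenyl ring and is tied to N7 by a triple bond. In `CO[C:2]#[CH:6]` a triple bond joins C2 to C6, with the methoxy oxygen on C2 and a single hydrogen on C6. Each molecule thus offers two ends, and those ends can meet in two ways.

The path named substituted carbon at nitrogen joins C5 to C6 and N3 to C2, as in `C[N-:3][N+:7]#[C:5]c1ccc(F)cc1.CO[C:2]#[CH:6]>>CO[c:2]1[n:3](C)[n:7][c:5](-c2ccc(F)cc2)[cH:6]1`, and leads to `CO[c:2]1[cH:6][c:5](-c2ccc(F)cc2)[n:7][n:3]1C`, where the methoxy-bearing carbon stands next to the methylated nitrogen. The path named substituted carbon at carbon joins C5 to C2 and N3 to C6, as in `C[N-:3][N+:7]#[C:5]c1ccc(F)cc1.CO[C:2]#[CH:6]>>CO[c:2]1[c:5](-c2ccc(F)cc2)[n:7][n:3](C)[cH:6]1`, and leads to `CO[c:2]1[cH:6][n:3](C)[n:7][c:5]1-c1ccc(F)cc1`, where the methoxy group and the fluorophenyl ring stand on the neighbouring ring carbons C2 and C5. On each path two bonds form and a five-membered ring closes.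

From the structures alone, the forecaster reasoned that the methoxy group would push electron density onto C6. That should make C6 the nucleophilic end of its molecule and C2 the electrophilic end. The forecaster argued that C5 would be the electrophilic end of the other molecule and N3 the nucleophilic end. The forecaster reasoned that matching these ends should pair C6 with C5 and C2 with N3. The forecaster argued that the rival pairing would set nucleophilic C6 against nucleophilic N3, and that it would bring the methoxy group and the fluorophenyl ring side by side. The forecaster expected that the substituted carbon at nitrogen path would have the lower barrier, and that the other barrier would stand above it by a gap of its own estimate.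

Unless something else is named, an energy here is an electronic energy at ωB97M-V/def2-TZVP on geometries from B3LYP-D3(BJ)/def2-SVP in the gas phase, and a barrier is counted from the separated molecules. The blind forecast that the substituted carbon at nitrogen path would have the lower barrier does not hold: the barrier in electronic energy above the separated molecules at ωB97M-V/def2-TZVP//B3LYP-D3(BJ)/def2-SVP in the gas phase on the substituted carbon at nitrogen path, 8.5 kcal/mol, is higher than that on the substituted carbon at carbon path, 6.7 kcal/mol. On the size of the separation, the blind forecast of 3.0 kcal/mol for the gap by which the substituted carbon at nitrogen path would lie below the other, both barriers taken in electronic energy above the separated molecules at ωB97M-V/def2-TZVP//B3LYP-D3(BJ)/def2-SVP in the gas phase, came out 4.8 kcal/mol too large. In the calculation, the barrier in electronic energy above the separated molecules at ωB97M-V/def2-TZVP//B3LYP-D3(BJ)/def2-SVP in the gas phase of the substituted carbon at nitrogen path lies 1.8 kcal/mol above that of the substituted carbon at carbon path. The substituted carbon at carbon path is favoured over the substituted carbon at nitrogen path, of the paths computed.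

The two products also have energies of their own. The reaction energy in electronic energy between the separate, relaxed molecules of the two sides at ωB97M-V/def2-TZVP//B3LYP-D3(BJ)/def2-SVP in the gas phase on the substituted carbon at carbon path, -118.0 kcal/mol, is higher than that on the substituted carbon at nitrogen path, -123.1 kcal/mol. A second pair of barriers stands next to the first. The barrier in electronic energy above the separated molecules at B3LYP-D3(BJ)/def2-SVP in the gas phase on the substituted carbon at carbon path, 3.1 kcal/mol, and that on the substituted carbon at nitrogen path, 3.8 kcal/mol, are about the same.

What do the two saddle points look like? At the saddle point of the substituted carbon at nitrogen path the reacting atoms form a ring of five atoms. Bond orders are Wiberg bond orders in the IAO basis and charges are IAO charges, at B3LYP-D3(BJ)/def2-SVP. As for the position along the reaction coordinate, the transition state is early in both paths. The path that joins C5 to C6 and N3 to C2 has 2.34 Å for C5-C6 and 2.52 Å for N3-C2 at the transition state of the substituted carbon at nitrogen path. The path that joins C5 to C2 and N3 to C6 has 2.35 Å for C5-C2 and 2.49 Å for N3-C6 at the transition state of the substituted carbon at carbon path, and C5-C2 and N3-C6 are about equally far along at the transition state of the substituted carbon at carbon path.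

Charges come next, beginning with the two carbons of the methoxy partner. The saddle point of the substituted carbon at nitrogen path has C6 with a charge of -0.34 e at the transition state of the substituted carbon at nitrogen path and C2 with a charge of 0.16 e. The saddle point of the substituted carbon at carbon path has C6 with a charge of -0.33 e at the transition state of the substituted carbon at carbon path and C2 with a charge of 0.12 e. The two ends of the fluorophenyl partner can be set side by side in the same way. The charge on C5 at the transition state of the substituted carbon at carbon path, 0.00 e, is more negative than that at the transition state of the substituted carbon at nitrogen path, 0.06 e. At the nitrogen end, the charge on N3 at the transition state of the substituted carbon at carbon path, -0.20 e, is more positive than that at the transition state of the substituted carbon at nitrogen path, -0.25 e.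

Does the charge on N3 at the transition state go along with the barrier here?

In this pair the lower barrier in electronic energy above the separated molecules at ωB97M-V/def2-TZVP//B3LYP-D3(BJ)/def2-SVP in the gas phase goes with the less negative charge on N3 at the transition state.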